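How far has the breaking ring bond stretched when this step reaches its saddle point? The step as drawn is `C1CC1[C@H:8]1[CH:4]=[N:7][CH2:9]1>>C1CC1/[CH:8]=[CH:4]\[N:7]=[CH2:9]`. The step drawn here, read from left to right, is a four-electron ring opening of a 1-azetine. The reactant is a four-membered ring with a cyclopropyl group attached. That group stands on C8, which is joined in the ring to both C4 and C9, and N7 is joined to C4 and C9. The drawn structures set the task: C8-C9 breaks, C8-C4 rises to a double bond, N7-C9 rises to a double bond, and C4-N7 drops to a single bond. In the product the cyclopropyl group is still attached to C8, now at one end of an open chain. How far has each of these four bonds travelled at the transition state? And how does the charge on the two carbons of the breaking bond compare between reactant and transition state?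

For these questions, the charges are IAO charges and the bond orders are of Wiberg's kind, in the IAO basis, at B3LYP-D3(BJ)/def2-SVP. The optimised reactant has C8-C9 at 1.56 Å at the reactant end of the path, against C8-C9 at 2.15 Å at the transition state. C8-C9 stands at 44% of its change in bond order, with a bond order of 0.57 for C8-C9. The other three bonds carry a bond order of 1.30 for C8-C4, a bond order of 1.35 for N7-C9 and a bond order of 1.61 for C4-N7. Turning to the two carbons, the reactant has -0.14 e on C8 at the reactant end of the path and -0.13 e on C9. The transition state has -0.17 e on C8 at the transition state and -0.12 e on C9. The saddle point is central. Along the path the bonds change in one stage.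

How high is this saddle point, and where does the step end? For the energies, the level is ωB97M-V/def2-TZVP//B3LYP-D3(BJ)/def2-SVP in the gas phase and the energies are given in enthalpy, unless something else is named; a barrier is counted from the minimum at the reactant end of the path. The calculation gives a barrier of 39.1 kcal/mol in enthalpy above the minimum at the reactant end of the path at ωB97M-V/def2-TZVP//B3LYP-D3(BJ)/def2-SVP in the gas phase. The step closes with a reaction energy in enthalpy between the minima at the two ends of the path at ωB97M-V/def2-TZVP//B3LYP-D3(BJ)/def2-SVP in the gas phase that comes to -3.2 kcal/mol.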